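How high is the barrier when a tertiary amide turns about the bond between its carbonyl carbon and its nitrogen? Both geometries and energies were computed with the neural network potential OrbMol v2. The answer begins at the drawings, whose labels mark the atoms around the moving part: case A, `c1cc(c(cc1NC(=O)[C@@H]1CCOC1)F)N1CCC([C@H]([C:1]([N:4]([CH2:3]C)[CH2:5]C)=[O:2])c2ccccc2)CC1`, and case B, `c1[cH:6][c:7](ccc1)[C:9](=[O:12])[N:10]([CH2:8]CC1CCN(Cc2ccccc2)CC1)[CH2:11]C`. In each the step is a turn about the bond from carbon to nitrogen in a tertiary amide. Along either path every bond stays in place, and start and end carry one drawing. At the moving part both share a carbonyl carbon, C1 in case A and C9 in case B, bonded to an oxygen, O2 or O12, and to a nitrogen, N4 or N10, that bears further carbons. In case A these carbons, C3 and C5, each open an ethyl group. In case B, C11 opens an ethyl group, whereas C8 begins a chain leading to a piperidine ring whose nitrogen holds a benzyl group. On the carbonyl side, C1 is bonded to a saturated carbon holding a phenyl ring and a piperidine ring, while C9 is bonded to C7, a member of a phenyl ring. The molecules differ in more than the groups beside the axis. Far from the axis, the piperidine nitrogen of case A holds a fluorine-bearing benzene ring, and that ring holds a secondary amide ending in an oxygen-containing ring. C5 and C3 of case A trade places: C5 is on the side of O2 in the form it leaves, C3 in the form it reaches. C1-N4 of case A moves from 1.36 Å through 1.43 Å at the saddle to 1.36 Å. The group joined through C5-N4 of case A turns as well. Gas-phase electronic energy is meant, measured from the first minimum. On that scale the path passes over a climb of 19.2 kcal/mol to the saddle point for case A. One starting conformer of each molecule was followed. End minus start of case A is 0.2 kcal/mol, too little to call one the lower. A single transition state was found in each molecule, and others may exist. Case B follows the same order of reading, with C8 and C11 as the carbons to watch. In the form it leaves C8 of case B stands on the side of O12, and in the form it reaches C11 does. C9-N10 of case B moves from 1.36 Å through 1.44 Å in the transition state to 1.36 Å. C9-O12 of case B moves from 1.22 Å through 1.21 Å at the transition state to 1.22 Å. At the transition state C9-C7 of case B comes to 1.49 Å; it is 1.50 Å in the form it leaves and 1.50 Å in the form it reaches. In the form it leaves the angle sum at N10 of case B is 356°, at the transition state about 335°, in the form it reaches 360°. The dihedral angle O12-C9-N10-C8 of case B is about 0° in the form it leaves, -73° at the transition state and about 170° in the form it reaches. The torsion O12-C9-N10-C11 of case B reads 54° at the saddle point, against about 155° in the form it leaves and about 0° in the form it reaches. At the transition state both groups on N10 of case B lean toward O12, one on each face of the carbonyl plane. C9-C7 of case B turns as well on the way. In the form it leaves the twist about C9-C7 (zero when flat) of case B is about 55°, at the saddle point about 20°, in the form it reaches about 60°. The path of case B crosses a barrier of 13.8 kcal/mol for case B. The end minus the start of case B comes to 0.1 kcal/mol, and the two count as level. OrbMol v2 imitates ωB97M-V in def2-TZVPD. Read side by side, the paths yield the comparison. Case A has the higher barrier, 5.4 kcal/mol above that of case B.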